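Where along its path does the saddle point of the step below lie, and how does that position stand among the steps of its class?

The groups on and next to the reacting atoms can be read off the reaction as drawn, `Cc1ccc([C:6]2=[C:9](Cl)[C@H:7]3CC[C@@H:4]2[C:2]3=[O:5])cc1>>Cc1ccc([C:6]2=[CH:4]CC[CH:7]=[C:9]2Cl)cc1.[C-:2]#[O+:5]`. In the reactant, C6 bears a para-tolyl group, and C9, its partner in a carbon-carbon double bond, bears a chlorine atom. C7 and C4 each carry one hydrogen atom, and each is joined to a methylene group; these two methylene groups are bonded to each other. C7 stands next to the chlorine-bearing C9, and C4 stands next to the aryl-bearing C6. C2 is the carbonyl carbon: it is double-bonded to O5, joined to C7 and to C4, and carries no other substituent. As drawn, from left to right, this step is a cheletropic loss of carbon monoxide from a cyclic ketone to a diene.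

The reactant `Cc1ccc([C:6]2=[C:9](Cl)[C@H:7]3CC[C@@H:4]2[C:2]3=[O:5])cc1` is a bridged bicyclic ketone. C7 and C4 are its bridgeheads, and three bridges link them: C2 alone, the pair C9 and C6, and the pair of methylene carbons. Its six-membered ring runs through C6, C9, C7, the two methylene carbons and C4. The products are the diene `Cc1ccc(C2=CCCC=C2Cl)cc1` and carbon monoxide `[C-]#[O+]`.

Two bonds break, C7-C2 and C4-C2, and both belong to C2. These are the two bonds that tie the carbonyl carbon to the rest of the skeleton. C7-C9 rises to a double bond. C6-C4 rises to a double bond as well. C9-C6, the double bond of the reactant, drops to a single bond. C2-O5 is drawn as a double bond in the ketone and as a triple bond in carbon monoxide, where the formal charges are plus on oxygen and minus on carbon.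

The six-membered ring remains, now carrying the two double bonds of the diene, with C9-C6 as the link between them. The chlorine atom stays on C9 and the para-tolyl group stays on C6, at the two inner carbons of the diene. C4 and C7 become its two outer carbons, each still with one hydrogen atom. The two methylene carbons stay where they are.

A path runs from the saddle point down to the ketone on one side and to the two products on the other. How far have C7-C2 and C4-C2 come at that saddle point, and where does that place this step among its class?

Energies are electronic, at B3LYP-D3(BJ)/def2-SVP in the gas phase, counted from the minimum at the reactant end of the path; how far a bond has come means the share made of its change in Wiberg bond order between the path's two ends. The step has a barrier of 36.1 kcal/mol and a reaction energy of +10.5 kcal/mol. At the saddle point C7-C2 measures 2.16 Å (bond order 0.36) and C4-C2 measures 2.05 Å (bond order 0.42). The 333 steps of its class, computed alike, have a median of 58% for how far the two breaking bonds have come at the saddle point, and eight of ten lie between 56% and 60%; here it is 57% on the mean: this step lies at the lower edge of that span, within a point of its end. Of these steps the half with a reaction energy of +28.4 kcal/mol or under has its saddle points at a median of 57%, the other half at 58%: within a point of each other: in this class the two halves do not part; this step is of the less uphill half. Three classes computed alike, in the order of their median reaction energies, each with that median and with the median of how far the bonds have come at its saddle points: a retro-Diels-Alder loss of dinitrogen from a 3,6-dihydropyridazine to a diene, 274 steps: -31.5 kcal/mol, 38%; a 1,3-dipolar cycloaddition of an azide to an alkene, 434 steps: -21.0 kcal/mol, 35%; this step's class, 333 steps: +28.4 kcal/mol, 58%. In this step's class the bonds have come within 2 points of the class's median in eight of ten or more of the steps: so much to allow for on a next step of the class.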